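What could the forecaster see, and what not? The forecaster saw the drawn structures, the bonds that change, the level, the medium and the question asked, and it saw no number of the calculation.

Drawn with labels on the reacting atoms, the step is `[OH-:5].C#C[CH2:1][N+:8](C)(C)C>>C#C[CH2:1][OH:5].C[N:8](C)C`. O5-C1 forms and C1-N8 breaks. C1 is the methylene carbon between the triple bond and the positively charged nitrogen N8. The step drawn here, read from left to right, is a bimolecular nucleophilic substitution at an onium salt by an anion. Partner A is `[OH-:5]`, which bears O5, and partner B is `C#C[CH2:1][N+:8](C)(C)C`, which bears C1 and N8.

What height should the barrier have? The forecaster reasoned that the triple bond beside C1 would lower it somewhat through conjugation with the partial bonds. It thought that the complex of the two partners would already be stabilised by electrostatics. It argued that partner A would lose solvation on binding, and that the strength of the carbon-nitrogen bond should also keep the barrier clear of zero. From this the forecaster guessed one figure for the barrier above the complex.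

What of the two bonds at the transition state? The forecaster guessed a length for each. It expected O5-C1 to be long, with the oxygen still at some distance. It expected C1-N8 to be stretched well beyond its resting length.

Where should the transition state sit? The forecaster reasoned that a strongly exothermic step would draw it toward the reactants. Yet it reasoned that the two partial bonds should be comparable in extent in a substitution of this kind. The forecaster concluded that the transition state should be central.

Now to the calculation, and to the kind of path that joins the two ends. Along the path the bonds change in one stage, and the saddle point has a single imaginary frequency of 541i cm-1. Of the stretching of the two forming and breaking bonds in the imaginary mode, O5-C1 makes up 51%. The computed geometry has an angle O5-C1-N8 of 167° at the transition state.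

How long is the forming bond at the saddle point? Its reference is O5-C1 at 1.43 Å at the product end of the path. The optimised structure has O5-C1 at 2.10 Å at the transition state. The forecast of 2.00 Å for O5-C1 is 0.10 Å shorter than the calculated value and counts as a hit.

And the breaking bond? It sets out from C1-N8 at 1.52 Å at the reactant end of the path. The saddle structure has C1-N8 at 2.00 Å at the transition state. The forecast of 2.10 Å for C1-N8 is 0.10 Å longer than the calculated value and counts as a hit.

How far have the two bonds come? By bond order is meant the Wiberg bond order in the IAO basis, by charge the IAO charge, at B3LYP-D3(BJ)/ma-def2-SVP (with p functions on hydrogen). The computed values are a bond order of 0.34 for O5-C1 at the transition state and a bond order of 0.45 for C1-N8. O5-C1 stands at 32% of its change in bond order, and C1-N8 stands at 51% of its change in bond order. The two forming and breaking bonds have made 41% of their change in bond order on average. The blind forecast that the transition state would be central holds: this is a central transition state.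

What has passed between the partners by that point? Partner A has given up 0.32 e of charge at the transition state, and partner B has taken up 0.32 e of charge at the transition state. The oxygen carries -1.17 e on O5 at the reactant end of the path and then -0.99 e on O5 at the transition state. The nitrogen carries 0.09 e on N8 at the reactant end of the path and then -0.07 e on N8 at the transition state. Which pair of frontier orbitals stands across the narrower gap? The gap from the HOMO of partner B to the LUMO of partner A at B3LYP-D3(BJ)/ma-def2-SVP (with p functions on hydrogen), 10.6 eV, is larger than the gap from the HOMO of partner A to the LUMO of partner B at B3LYP-D3(BJ)/ma-def2-SVP (with p functions on hydrogen), 5.1 eV.

What does the approach cost in energy? Unless something else is named, an energy here is an electronic energy at M06-2X/def2-TZVP on geometries from B3LYP-D3(BJ)/ma-def2-SVP (with p functions on hydrogen) in a conductor-like polarizable continuum model of acetonitrile and a barrier is counted from the complex of the two partners; the geometries were optimised in that medium too. The electronic distortion energy of partner B at B3LYP-D3(BJ)/ma-def2-SVP (with p functions on hydrogen) in a conductor-like polarizable continuum model of acetonitrile, 26.0 kcal/mol, is larger than that of partner A, 0.0 kcal/mol. Set against that distortion stands an electronic interaction energy of -11.6 kcal/mol between the two distorted partners at the transition state at B3LYP-D3(BJ)/ma-def2-SVP (with p functions on hydrogen) in a conductor-like polarizable continuum model of acetonitrile.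

And the step as a whole? Next comes a reaction energy of -19.1 kcal/mol in electronic energy between the minima at the two ends of the path at M06-2X/def2-TZVP//B3LYP-D3(BJ)/ma-def2-SVP (with p functions on hydrogen) in a conductor-like polarizable continuum model of acetonitrile.

How high is the barrier? Level after level on the same structures (the saddle point and the minima on both sides, from B3LYP-D3(BJ)/ma-def2-SVP (with p functions on hydrogen)), the barrier in electronic energy above the complex of the two partners in a conductor-like polarizable continuum model of acetonitrile reads 21.8 kcal/mol at B3LYP-D3(BJ)/ma-def2-SVP (with p functions on hydrogen), 19.2 kcal/mol at B3LYP-D3(BJ)/def2-TZVP, 21.8 kcal/mol at PBE0-D3(BJ)/def2-TZVP, 25.1 kcal/mol at ωB97M-V/def2-TZVP and 26.2 kcal/mol at M06-2X/def2-TZVP. The blind forecast of 22.0 kcal/mol for the barrier in electronic energy above the complex of the two partners at M06-2X/def2-TZVP//B3LYP-D3(BJ)/ma-def2-SVP (with p functions on hydrogen) in a conductor-like polarizable continuum model of acetonitrile lies 4.2 kcal/mol under the calculated value.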